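What sits on or next to the reacting atoms in `O=[S:8]1(=O)[CH2:3][CH:7]=[CH:4][CH:10]=[C:5](Cc2ccccc2)[CH2:2]1>>O=[S:8]=O.c1ccc(C[C:5](/[CH:10]=[CH:4]\[CH:7]=[CH2:3])=[CH2:2])cc1`? The sulfur, S8, carries two oxygens, each drawn with a double bond, and it is bonded to two carbons, C3 and C2. Both of these carbons are methylene groups. The other neighbour of C3 is C7, a ring carbon with one hydrogen and a double bond to C4. The other neighbour of C2 is C5, a ring carbon with a double bond to C10 and a benzyl group in place of a hydrogen. That benzyl group is a methylene link to a phenyl ring.

What kind of molecule is the reactant? `O=S1(=O)CC=CC=C(Cc2ccccc2)C1` is a ring of seven atoms, one sulfur and six carbons. Its two carbon-carbon double bonds are joined by one single bond. The benzyl group is its one carbon substituent, and the drawing shows no formal charge.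

Under which class does the step fall?

As drawn, from left to right, this step is a cheletropic loss of sulfur dioxide from a 2,7-dihydrothiepine 1,1-dioxide to a hexa-1,3,5-triene whose middle double bond is cis along the chain.

Which bonds break? Two bonds break, C3-S8 and C2-S8, and these are the two links of S8 to the ring carbons. Both oxygens stay on S8, which leaves as `O=S=O`. The drawn structures show no new bond between atoms that were apart in the reactant.

What happens to the carbon frame? The carbons stay linked in one open chain, in the order C3, C7, C4, C10, C5, C2, and this chain is `[CH2:3]=[CH:7]/[CH:4]=[CH:10]\[C:5](=[CH2:2])Cc1ccccc1`. C3-C7 rises to a double bond. C4-C10 rises to a double bond. C5-C2 rises to a double bond. C7-C4 drops to a single bond, and C10-C5 drops to a single bond.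

Where do the groups stand in the product? C3 and C2 are now the two methylene ends of the chain. C7, C4 and C10 each keep one hydrogen, and C5, next to the end C2, keeps the benzyl group. The two breaking bonds therefore differ in their surroundings as drawn: C3-S8 has the hydrogen-bearing C7 beside it, and C2-S8 has the benzyl-bearing C5 beside it.

How far have the two breaking bonds come at the saddle point, and where does that place this step in its class?

A bond's progress is the share made of its change in Wiberg bond order from end to end of the path; the energies, electronic, in the gas phase, at B3LYP-D3(BJ)/def2-SVP, count from the minimum at the reactant end of the path. 18.9 kcal/mol is the barrier, +10.9 kcal/mol the reaction energy. The saddle point in numbers: C3-S8 2.56 Å (bond order 0.19) and C2-S8 2.11 Å (bond order 0.45).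

On the mean the two breaking bonds have come 59% of their way at the saddle point; the 106 steps of its class computed alike show a median of 64%, eight of ten between 59% and 67%: this step lies at the lower edge of that span, within a point of its end. Of these steps the half with a reaction energy of +12.3 kcal/mol or under has its saddle points at a median of 63%, the other half at 65%: 2 points apart, the less uphill half the less far along, but step by step the tie is weak (a correlation of +0.47 between reaction energy and progress; under +0.50): in this class the two halves do not part clearly; this step is of the less uphill half. Beside two other classes computed alike, from the most downhill on, each with its median reaction energy and the median of how far the bonds have come at its saddle points: a loss of carbon dioxide from a dioxazolone to an isocyanate (the Lossen type), 259 steps: -46.1 kcal/mol, 45%; a Diels-Alder reaction of a 2-pyrone with an alkene, 181 steps: -14.4 kcal/mol, 40%; this step's class, 106 steps: +12.3 kcal/mol, 64%. In this step's class the bonds have come within 5 points of the class's median in eight of ten or more of the steps: so much to allow for on a next step of the class. With the geometries unchanged, a better level, ωB97M-V/def2-TZVP, gives this step a barrier of 37.0 kcal/mol and a reaction energy of +23.2 kcal/mol. At ωB97M-V/def2-TZVP the median reaction energy for this step's class would be about +22 kcal/mol in place of +12.3 kcal/mol. At ωB97M-V/def2-TZVP the median reaction energy for the Diels-Alder reaction of a 2-pyrone with an alkene would be about -21 kcal/mol in place of -14.4 kcal/mol.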